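`C/[CH:4]=[CH:9]/[CH:8]=[CH2:6].O=C/[CH:3]=[CH:5]/C(F)(F)F`

Two bonds have to be made here: C6-C3 forms and C4-C5 forms. Nothing is broken outright. In the diene `C/[CH:4]=[CH:9]/[CH:8]=[CH2:6]`, C6-C8 drops to a single bond and C9-C4 drops to a single bond, while C8-C9 rises to a double bond. In the partner `O=C/[CH:3]=[CH:5]/C(F)(F)F`, which carries an aldehyde group on C3 and a trifluoromethyl group on C5, C3-C5 drops to a single bond. The product `C[C@@H:4]1[CH:9]=[CH:8][CH2:6][C@@H:3](C=O)[C@@H:5]1C(F)(F)F` is a six-membered carbocycle with a methyl group on C4.

What has to be known about the saddle point itself? There the reacting atoms form a ring of six atoms, the diene is s-cis, and the approach is exo. The saddle point and the minima on both sides were optimised at B3LYP-D3(BJ)/def2-SVP in the gas phase; every other level named below is a single point on those structures.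

How high is the barrier, and counted from where? The convention comes before any number: barriers are counted from the separated molecules; unless something else is named they are given in electronic energy, in the gas phase, at B3LYP-D3(BJ)/def2-SVP. With the geometry's own level the calculation finds a barrier of 6.9 kcal/mol in electronic energy above the separated molecules at B3LYP-D3(BJ)/def2-SVP in the gas phase. What does the step give back? The same level yields a reaction energy in electronic energy between the separate, relaxed molecules of the two sides at B3LYP-D3(BJ)/def2-SVP in the gas phase that comes to -45.6 kcal/mol.

How far does that number depend on the level chosen? Keep the name of the functional and exchange the basis set. The single points then give a barrier of 6.8 kcal/mol in electronic energy above the separated molecules at B3LYP-D3(BJ)/6-31G(d)//B3LYP-D3(BJ)/def2-SVP in the gas phase. As for the shift, set against B3LYP-D3(BJ)/def2-SVP, B3LYP-D3(BJ)/6-31G(d)//B3LYP-D3(BJ)/def2-SVP moves the barrier, counted from the separated molecules, by 0.2 kcal/mol, which counts as about the same, both in electronic energy in the gas phase. Beside it stands a reaction energy in electronic energy between the separate, relaxed molecules of the two sides at B3LYP-D3(BJ)/6-31G(d)//B3LYP-D3(BJ)/def2-SVP in the gas phase that comes to -44.6 kcal/mol.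

What of the third level, where both parts of the name are different? Here the result is a barrier of 14.5 kcal/mol in electronic energy above the separated molecules at ωB97M-V/def2-TZVP//B3LYP-D3(BJ)/def2-SVP in the gas phase. This third set of single points also has a reaction energy in electronic energy between the separate, relaxed molecules of the two sides at ωB97M-V/def2-TZVP//B3LYP-D3(BJ)/def2-SVP in the gas phase that comes to -46.3 kcal/mol. For the barrier, set against B3LYP-D3(BJ)/def2-SVP, ωB97M-V/def2-TZVP//B3LYP-D3(BJ)/def2-SVP raises the barrier, counted from the separated molecules, by 7.6 kcal/mol, both in electronic energy in the gas phase.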